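`C1CC1[CH2:3][C:2][Cl:6]`

What does the group on C3 do to the shift of H3 from C3 to C2, when that group is cyclopropyl in one reaction and dimethoxymethyl in the other?

The cyclopropyl member is drawn as `C1CC1[CH2:3][C:2][Cl:6]>>C1CC1/[CH:3]=[CH:2]\[Cl:6]`, and the dimethoxymethyl member as `COC(OC)[CH2:3][C:2]Cl>>COC(OC)/[CH:3]=[CH:2]\Cl`. In both reactants C2 is a carbene carbon, bonded to a chlorine and to C3. C3 carries H3, another hydrogen and the varied group. In one member that group is a three-membered carbon ring, joined to C3 through a ring carbon. In the other it is a single carbon bearing two methoxy groups. The change therefore sits directly on C3, an atom that loses a bond, and one atom away from C2, the atom that receives H3. As drawn, H3-C2 forms, H3-C3 breaks, and C3-C2 rises to a double bond.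

Three questions are open. How high is the barrier in each member? How long are the two bonds to the moving hydrogen at the saddle point? Where does each step end?

The level is ωB97M-V/def2-TZVP//B3LYP-D3(BJ)/def2-SVP in the gas phase, the energies are given in electronic energy and a barrier is counted from the reactant at its lowest located minimum, unless something else is named. For the barrier of this shift, going from the dimethoxymethyl member to the cyclopropyl member lowers the barrier in electronic energy above the reactant at its lowest located minimum at ωB97M-V/def2-TZVP//B3LYP-D3(BJ)/def2-SVP in the gas phase by 4.8 kcal/mol, from 11.5 kcal/mol to 6.7 kcal/mol.

The group stands on C3. The bond to look at next is H3-C3, the one that breaks at that atom. The cyclopropyl member shows an H3-C3 distance of 1.27 Å at the transition state of the cyclopropyl member, and the dimethoxymethyl member shows an H3-C3 distance of 1.30 Å at the transition state of the dimethoxymethyl member.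

The other bond to the moving hydrogen is the new one at C2. H3-C2 at the transition state of the dimethoxymethyl member, 1.33 Å, is shorter than that bond at the transition state of the cyclopropyl member, 1.38 Å. Inside the dimethoxymethyl member, H3-C2 at the transition state of the dimethoxymethyl member, 1.33 Å, and H3-C3, 1.30 Å, are about the same. Inside the cyclopropyl member, H3-C2 at the transition state of the cyclopropyl member, 1.38 Å, is longer than H3-C3, 1.27 Å.

Lengths are one measure of progress, and bond orders are another. By bond order is meant the Wiberg bond order in the IAO basis, at B3LYP-D3(BJ)/def2-SVP. In these terms, on average the two forming and breaking bonds stand at 41% of their change in bond order at the transition state of the cyclopropyl member. For the other group, on average the two forming and breaking bonds stand at 46% of their change in bond order at the transition state of the dimethoxymethyl member. How evenly do the two bonds change in each member? Here the synchronicity at the transition state of the dimethoxymethyl member, 0.97, and that at the transition state of the cyclopropyl member, 0.96, are about the same. As for the place of the saddle point on the path, the transition state is central in both members.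

The step ends at the product with its C3-C2 double bond. For that end point, the reaction energy in electronic energy between the reactant and the product, each at its lowest located minimum at ωB97M-V/def2-TZVP//B3LYP-D3(BJ)/def2-SVP in the gas phase for the cyclopropyl member, -60.2 kcal/mol, is lower than that for the dimethoxymethyl member, -57.4 kcal/mol.

Finally, the barrier in electronic energy above the reactant at its lowest located minimum at B3LYP-D3(BJ)/def2-SVP in the gas phase for the dimethoxymethyl member, 11.8 kcal/mol, is higher than that for the cyclopropyl member, 7.0 kcal/mol.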